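In `N#CCC[S:2][O:4][CH2:1][C:7]#[CH:5]>>N#CCC[S@:2]([CH:5]=[C:7]=[CH2:1])=[O:4]`, the two bonds to account for are C5-S2, which forms, and C1-O4, which breaks. The step drawn here, read from left to right, is a [2,3]-sigmatropic rearrangement of a propargylic sulfenate to an allenyl sulfoxide. In the drawn reactant, S2 is bonded to O4 and to the chain that carries the cyano group, O4 is joined to C1, and C1 is joined to C7 of the terminal alkyne. As drawn, C7-C1 rises to a double bond, O4-S2 rises to a double bond, and C5-C7 goes from triple to double, which leaves C5, C7 and C1 as the allene of the product. At the transition state the reacting atoms form a ring of five atoms. How high does that saddle point lie above the reactant? And what number does "the barrier" become as one kind of energy gives way to the next?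

Unless something else is named, an energy here is an electronic energy at ωB97M-V/def2-TZVP on geometries from B3LYP-D3(BJ)/def2-SVP in the gas phase, and a barrier is counted from the reactant at its lowest located minimum. On that footing the calculation finds a barrier in electronic energy above the reactant at its lowest located minimum at ωB97M-V/def2-TZVP//B3LYP-D3(BJ)/def2-SVP in the gas phase that comes to 24.7 kcal/mol. The next kind of energy brings in the zero-point energy, and the same saddle point now comes with a barrier in electronic energy with zero-point energy above the reactant at its lowest located minimum at ωB97M-V/def2-TZVP//B3LYP-D3(BJ)/def2-SVP in the gas phase that comes to 23.3 kcal/mol. Expressed as a shift, going from electronic energy to electronic energy with zero-point energy at B3LYP-D3(BJ)/def2-SVP in the gas phase lowers the barrier, counted from the reactant at its lowest located minimum, by 1.4 kcal/mol.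

Enthalpy is the next kind on the ladder. For this saddle point it gives a barrier in enthalpy above the reactant at its lowest located minimum at ωB97M-V/def2-TZVP//B3LYP-D3(BJ)/def2-SVP in the gas phase that comes to 23.0 kcal/mol. Put as a shift, going from electronic energy to enthalpy at B3LYP-D3(BJ)/def2-SVP in the gas phase lowers the barrier, counted from the reactant at its lowest located minimum, by 1.7 kcal/mol.

The free energy of activation is the difference in Gibbs free energy between the transition state and the reactant at a given temperature and standard state, the quantity that enters the rate constant of transition state theory. With every vibration treated as harmonic, the calculation arrives at a barrier in free energy (harmonic, 1 atm) above the reactant at its lowest located minimum at ωB97M-V/def2-TZVP//B3LYP-D3(BJ)/def2-SVP in the gas phase that comes to 24.6 kcal/mol. In the form of a shift, going from electronic energy to free energy (harmonic, 1 atm) at B3LYP-D3(BJ)/def2-SVP in the gas phase moves the barrier, counted from the reactant at its lowest located minimum, by 0.1 kcal/mol, which counts as about the same.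

The low modes admit a second treatment. Handled after Grimme, they lead to a barrier in free energy (low modes after Grimme, 1 atm) above the reactant at its lowest located minimum at ωB97M-V/def2-TZVP//B3LYP-D3(BJ)/def2-SVP in the gas phase that comes to 23.8 kcal/mol. The remaining choice on the ladder is the standard state. For the harmonic treatment it yields a barrier in free energy (harmonic, 1 M) above the reactant at its lowest located minimum at ωB97M-V/def2-TZVP//B3LYP-D3(BJ)/def2-SVP in the gas phase that comes to 24.6 kcal/mol. For the low modes after Grimme the corresponding entry is a barrier in free energy (low modes after Grimme, 1 M) above the reactant at its lowest located minimum at ωB97M-V/def2-TZVP//B3LYP-D3(BJ)/def2-SVP in the gas phase that comes to 23.8 kcal/mol.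

Where does the step lead? The path ends with a -4.8 kcal/mol reaction energy in electronic energy between the minima at the two ends of the path at ωB97M-V/def2-TZVP//B3LYP-D3(BJ)/def2-SVP in the gas phase. The same minima show a 3.3 kcal/mol reaction energy in electronic energy between the minima at the two ends of the path at B3LYP-D3(BJ)/def2-SVP in the gas phase.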